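The aryl group of the nitrile oxide `Fc1ccc([C:3]#[N+:5][O-:6])cc1` is a phenyl ring with fluorine para to the attachment point, and the carbon C3 carries that ring and a triple bond to N5. N5 bears the formal positive charge and is bonded to O6, which bears the formal negative charge. The alkyne `C[C:4]#[C:1]CO` has a methyl group on C4 and a hydroxymethyl group on C1, with C4 and C1 joined by the triple bond. Neither alkyne carbon bears a hydrogen. The reaction as drawn is `Fc1ccc([C:3]#[N+:5][O-:6])cc1.C[C:4]#[C:1]CO>>C[c:4]1[c:3](-c2ccc(F)cc2)[n:5][o:6][c:1]1CO`. As drawn, from left to right, this step is a 1,3-dipolar cycloaddition of a nitrile oxide to an alkyne.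

Two bonds form in this step, and each joins an end of the three-atom unit C3, N5, O6 to an end of the alkyne. C3-C4 is a new carbon-carbon bond, and O6-C1 is a new carbon-oxygen bond. The aryl-bearing carbon C3 pairs with the methyl-bearing carbon C4, and the oxygen O6 pairs with the carbon C1 that bears the hydroxymethyl group. The triple bond C3-N5 drops to a double bond, and the triple bond C4-C1 drops to a double bond. The fluorine, the methyl group and the hydroxyl group keep their bonds as drawn. New in the product is a five-membered ring of three carbons, one nitrogen and one oxygen, closed by the two new bonds. In it C3 bears the aryl group, C4 the methyl group and C1 the hydroxymethyl group, and the formal charges on N5 and O6 are gone.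

On geometries from B3LYP-D3(BJ)/def2-SVP throughout: electronic energies in the gas phase, with barriers from the separated molecules. The barrier of this step: 16.7 kcal/mol at B3LYP/def2-SVP; 8.8 kcal/mol at B3LYP-D3(BJ)/def2-SVP; the move, -7.9 kcal/mol. The class's own record, 111 steps computed alike: a median move of -6.8 kcal/mol, eight of ten from -8.5 kcal/mol to -5.2 kcal/mol: this step lies inside that span. In eight of ten or more of these steps the class's median, added to the barrier at B3LYP/def2-SVP, gave the barrier at B3LYP-D3(BJ)/def2-SVP to within 1.7 kcal/mol: on a next step of the class computed alike allow for that much. For this step the sum is 9.9 kcal/mol and the barrier at B3LYP-D3(BJ)/def2-SVP 8.8 kcal/mol: 1.1 kcal/mol apart, within the allowance; with nothing added the two barriers lie 7.9 kcal/mol apart; this step is one of the 111 steps counted.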